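The forecaster asked first which end of each molecule should bond to which. Here is the step as drawn: `Clc1ccc(/[CH:8]=[S+:3]/[O-:9])cc1.c1cc([C:2]#[CH:4])co1>>Clc1ccc([C@@H:8]2[S:3][O:9][C:2](c3ccoc3)=[CH:4]2)cc1`. The step drawn here, read from left to right, is a 1,3-dipolar cycloaddition of a sulfine (a thiocarbonyl oxide) to an alkyne. Partner A is `[O-:9]/[S+:3]=[CH:8]/c1ccc(Cl)cc1`, which bears S3, C8 and O9, and partner B is `[CH:4]#[C:2]c1ccoc1`, which bears C2 and C4. Read straight off the drawing, two new bonds form, C8-C4 and O9-C2. C8-S3 drops to a single bond, and C4-C2 is a triple bond on the left and a double bond on the right. C8 carries the chlorophenyl ring, C2 carries the furan ring, and C4 is the terminal carbon of the alkyne. The product holds a ring of five atoms.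

The forecaster reasoned that C8 would be the electrophilic end of partner A and that O9 would be its nucleophilic end. It reasoned that C4 would be the nucleophilic end of partner B because positive charge at C2 would spread into the furan ring. The forecaster concluded that the C8-C4 contact would drive the approach. The forecaster argued that bending the linear alkyne would cost energy. It argued that the rings on both partners would have to be partly decoupled from the reacting bonds. The forecaster judged the height of the barrier above the complex of the two partners from these costs. It guessed a length for each forming bond at the transition state, with C8-C4 the shorter of the two. It pictured that transition state as central, neither early nor late.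

Now for the calculation, one item at a time. What does the path look like between the two partners and the ring? The calculation finds that the path has a single stage, and the saddle point carries a single imaginary frequency of 409i cm-1.

Next I look at the two bonds the ring needs, starting with the carbon-carbon one. The finished ring has a C8-C4 distance of 1.51 Å at the product end of the path, set against a C8-C4 distance of 2.07 Å at the transition state. The forecast of 2.15 Å for C8-C4 is 0.08 Å longer than the calculated value and counts as a hit. Then the carbon-oxygen bond. On the ring side I read an O9-C2 distance of 1.36 Å at the product end of the path. Next comes an O9-C2 distance of 2.36 Å at the transition state. The forecast of 2.40 Å for O9-C2 is 0.04 Å longer than the calculated value and counts as a hit.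

Lengths tell me where the atoms are; I also want to know how the bonding is shared out. The bond orders are of Wiberg's kind, in the IAO basis and the charges are IAO charges, at B3LYP-D3(BJ)/def2-SVP. The saddle point has C8-C4 with a bond order of 0.41 at the transition state and O9-C2 with a bond order of 0.22. Among the bonds drawn in the starting molecules are C8-S3 with a bond order of 1.24, C4-C2 with a bond order of 2.39 and O9-S3 with a bond order of 1.17. C8-C4 has covered 41% of the way to its product bond order, and O9-C2 has covered 21% of the way to its product bond order. The two forming bonds have made 31% of their change in bond order on average, and the calculation assigns a synchronicity of 0.68 at the transition state. The blind forecast that the transition state would be central does not hold: this is an early transition state.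

As for the two new bonds side by side, at the transition state, C8-C4 is further along than O9-C2, and along the path C8-C4 changes before O9-C2. C8-C4 makes up 74% of the stretching of the two forming bonds in the imaginary mode, and O9-C2 makes up 26% of the stretching of the two forming bonds in the imaginary mode. Some charge moves across as the partners meet: partner B has given up 0.09 e of charge at the transition state, and partner A has taken up 0.09 e of charge at the transition state.

Then comes the question I care about most: what does the step cost? Barriers are counted from the complex of the two partners; unless something else is named they are given in electronic energy, in the gas phase, at ωB97M-V/def2-TZVP//B3LYP-D3(BJ)/def2-SVP. To begin with the reshaping, partner A needs 11.5 kcal/mol of electronic energy to distort partner A into its transition-state shape at B3LYP-D3(BJ)/def2-SVP in the gas phase. Partner B needs 10.0 kcal/mol of electronic energy to distort partner B into its transition-state shape at B3LYP-D3(BJ)/def2-SVP in the gas phase. The contact between them brings an electronic interaction energy of -12.7 kcal/mol between the two distorted partners at the transition state at B3LYP-D3(BJ)/def2-SVP in the gas phase. The whole step has a reaction energy in electronic energy between the minima at the two ends of the path at ωB97M-V/def2-TZVP//B3LYP-D3(BJ)/def2-SVP in the gas phase that comes to -47.3 kcal/mol. How high is the climb to the saddle point? On the geometries optimised at B3LYP-D3(BJ)/def2-SVP, the saddle point's and those of the minima on both sides, the barrier in electronic energy above the complex of the two partners in the gas phase comes to 17.2 kcal/mol at B3LYP-D3(BJ)/def2-SVP, 19.7 kcal/mol at PBE0-D3(BJ)/def2-TZVP, 20.8 kcal/mol at ωB97X-D/def2-SVP, 25.4 kcal/mol at ωB97X-D/def2-TZVP and 23.6 kcal/mol at ωB97M-V/def2-TZVP. The blind forecast of 22.0 kcal/mol for the barrier in electronic energy above the complex of the two partners at ωB97M-V/def2-TZVP//B3LYP-D3(BJ)/def2-SVP in the gas phase lies 1.6 kcal/mol under the calculated value and counts as a hit.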